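`C[C:7](=O)[O:2]/[CH:5]=[CH:8]\[CH:1]=[N:9]\Cc1ccccc1>>C[C:7](=O)[N:9](Cc1ccccc1)/[CH:1]=[CH:8]\[CH:5]=[O:2]`

`COc1cccc(/[N:9]=[CH:1]/[CH:8]=[CH:5]\[O:2][C:7](C)=O)c1>>COc1cccc([N:9](/[CH:1]=[CH:8]\[CH:5]=[O:2])[C:7](C)=O)c1`

Taken from left to right as drawn, the one reaction is a 1,5-shift of an acyl group from oxygen to nitrogen and so is the other.

The one group that separates the benzyl member from the 3-methoxyphenyl member stands on N9, and each member takes its name from it. On the left-hand side of each reaction stands an open chain with an acetate at one end and an imine at the other: the acetyl carbon C7 is bonded to O2, and N9 is the imine nitrogen. On the right-hand side stands an open chain with an amide at one end and an aldehyde at the other: C7 is the amide carbon on N9, and O2 is the aldehyde oxygen on C5. The bond changes are the same in both members. N9-C7 is the new bond, and O2-C7 is lost. C1-C8 rises to a double bond. C5-O2 rises to a double bond. N9-C1 drops to a single bond. C8-C5 drops to a single bond. N9 is one of the atoms whose bonds change, and the varied group is attached to it on both sides. In the benzyl member a methylene carbon links N9 to a plain phenyl ring, which places that ring one atom away from N9. In the 3-methoxyphenyl member a ring carbon is bonded straight to N9, and the methoxy group stands on the ring, meta to that carbon.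

One definition serves both members: right-hand side less left-hand side, taken between the reactant and the product, each at its lowest located minimum; the four numbers rest on the structures optimised in the gas phase; only the medium changes; the reaction energies stay electronic and at B3LYP-D3(BJ)/def2-SVP; a difference of 1.0 kcal/mol or less is too close to call; above that, the lower reaction energy is the more negative or less positive one. In the gas phase the reaction energy of the benzyl member is -8.5 kcal/mol and that of the 3-methoxyphenyl member -2.6 kcal/mol; the difference comes to 5.9 kcal/mol, and the lower value belongs to the benzyl member. In a conductor-like polarizable continuum model of toluene, -9.2 kcal/mol is computed as the reaction energy of the benzyl member, -4.7 kcal/mol as that of the 3-methoxyphenyl member: a difference of 4.5 kcal/mol, and the benzyl member lies lower. Subtracting the benzyl member's reaction energy from the 3-methoxyphenyl member's gives the energy of a formal exchange: the 3-methoxyphenyl member's reaction forwards, the benzyl member's backwards. On going from the gas phase to the conductor-like model of toluene the reaction energy of the benzyl member shifts by -0.7 kcal/mol, the one of the 3-methoxyphenyl member by -2.1 kcal/mol; with its sign, the difference is +5.9 kcal/mol before and +4.5 kcal/mol after the change, 1.4 kcal/mol apart. The count for this class covers 168 pairs built from 147 reactions: 0.6 kcal/mol is the median size of a difference's change, 1.0 kcal/mol that of a reaction energy's shift; in eight pairs out of ten the change is 1.2 kcal/mol or less; of 107 pairs with a lower member in the gas phase, that member is still the lower in the conductor-like model of toluene in 95, the other one in none, and the call is too close in 12; this pair was itself counted. Looking ahead to the next pair of this class, the difference in the gas phase is kept as the estimate in the conductor-like model of toluene, with 1.2 kcal/mol either way covering eight cases out of ten; in 95 of the 107 ranked pairs the lower member stays the same; for a single reaction energy the median shift is 1.0 kcal/mol, above the difference's 0.6 kcal/mol yet under two times that; the 1.2 kcal/mol reflects how the differences scatter, not how accurate the continuum model is. Held against that rule, this pair's difference changes by 1.4 kcal/mol, outside the rule's 1.2 kcal/mol; and the benzyl member keeps the lower reaction energy from the gas phase to the conductor-like model of toluene.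

How often such an estimate holds was counted on some computed cases of the class; for further cases it may hold less often.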